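What sits on the reacting atoms of `CC(=O)c1ccc([C:6]([CH:1]=[O:3])=[C:8](C)[CH3:5])cc1>>CC(=O)c1ccc(/[C:6](=[CH:1]/[OH:3])[C:8](C)=[CH2:5])cc1`? C6 is an alkene carbon, and it bears a benzene ring with an acetyl group para to it. C6 also bears the formyl carbon C1, which carries one hydrogen and is double-bonded to O3. C6 is double-bonded to C8, and C8 bears two methyl groups. One of these methyl groups is C5, with H5 among its three hydrogens.

As drawn, from left to right, this step is a [1,5] sigmatropic shift of hydrogen from a methyl group, cis to the carbonyl group, to the oxygen of an enone or enal, giving a dienol.

Which bonds to hydrogen change? The H5-C5 bond breaks and the H5-O3 bond forms. C5 and O3 share no bond in the reactant: the path between them as drawn runs through C8, C6 and C1.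

What becomes of the bonds along that path? C5-C8 rises to a double bond. C8-C6 drops to a single bond. C6-C1 rises to a double bond. C1-O3 drops to a single bond.

What is new in the product, `[CH2:5]=[C:8](C)/[C:6](=[CH:1]\[OH:3])c1ccc(C(C)=O)cc1`? O3 is now a hydroxyl oxygen bearing the former H5, and C1 bears this hydroxyl group and one hydrogen. C5 is a methylene end with two hydrogens, double-bonded to C8. Across the new C6-C1 double bond, the hydroxyl group stands cis to C8, as drawn.

In the steps of this class one molecule passes through the saddle point; either barrier is a height above the reactant at its lowest located minimum; energies, harmonic frequencies and geometries are from B3LYP-D3(BJ)/def2-SVP, the gas ideal, 1 atm, 298.15 K. Three terms lead from the electronic barrier to the free energy of activation: zero-point energy, thermal enthalpy, and minus the temperature times the entropy, each as a change. The electronic barrier of this step, 25.2 kcal/mol, becomes 23.6 kcal/mol in free energy: the correction amounts to -1.6 kcal/mol. 225 of this class's steps give a median correction of -1.6 kcal/mol; their middle four fifths span -2.0 kcal/mol to -1.2 kcal/mol; the step told here lies inside that range. Expect a further step's barrier in free energy to be its electronic barrier less 1.6 kcal/mol, with a margin of 0.4 kcal/mol, as in at least four of five counted steps of the class. Here: 23.6 kcal/mol with the median correction, 23.6 kcal/mol by the calculation: 0.0 kcal/mol apart, inside the margin.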